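In `C[CH2:9][OH:5].FC(F)[C:7](C1CC1)=[O:4]>>C[CH:9]=[O:5].FC(F)[C@H:7](C1CC1)[OH:4]` the bonds to be made are H9-C7 and H5-O4, and the bonds to be broken are H9-C9 and O5-H5. The step drawn here, read from left to right, is an uncatalysed transfer of two hydrogens from an alcohol to a carbonyl group. The alcohol is ethanol, `C[CH2:9][OH:5]`: C9 carries a methyl group, O5 and two hydrogens, one of which is H9, and O5 carries H5. The carbonyl partner is a ketone, `[O:4]=[C:7](C(F)F)C1CC1`: C7 is double-bonded to O4 and carries a difluoromethyl group and a cyclopropyl group, whose ring has three carbons. H9 passes from C9 to C7, the carbonyl carbon of the ketone. H5 passes from O5 to O4, the carbonyl oxygen of the ketone. In the drawing, C9-O5 rises to a double bond and C7-O4 drops to a single bond. The products are ethanal, `C[CH:9]=[O:5]`, with C9 as its carbonyl carbon, and the new alcohol `[OH:4][C@H:7](C(F)F)C1CC1`, with O4 bearing the former H5. C7 there has four different groups, namely the former H9, the hydroxyl oxygen O4, the difluoromethyl group and the cyclopropyl group, and it is drawn as a stereocentre of one handedness. Every structure stays as optimised in the gas phase; a solvent model changes the energy alone; every barrier is taken from the separated molecules; every barrier here is an electronic energy at B3LYP-D3(BJ)/def2-SVP. For this step a barrier of 18.6 kcal/mol in the gas phase stands beside one of 20.5 kcal/mol in a conductor-like polarizable continuum model of acetonitrile: a change of +1.9 kcal/mol. Taking the 249 counted steps of the class together, eight of ten shifts lie from +1.7 kcal/mol to +3.0 kcal/mol, around a median of +2.4 kcal/mol; this step, itself counted, lies within that span. If a further step of this class is in question, the estimate of the barrier in the conductor-like model of acetonitrile is the value in the gas phase plus 2.4 kcal/mol, the margin being 0.7 kcal/mol, the farthest that the span runs from its median; no error of a continuum model is in that margin, only the spread of the shift. Worked through for this step, 18.6 kcal/mol plus 2.4 kcal/mol equals 21.0 kcal/mol, and the calculation in the conductor-like model of acetonitrile has 20.5 kcal/mol; the gap, 0.5 kcal/mol, lies inside the margin; without the 2.4 kcal/mol of the rule the gap is 1.9 kcal/mol. On the same geometries the more reliable ωB97M-V/def2-TZVP gives this step a gas-phase barrier of 27.9 kcal/mol.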